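`CO[C:2]1=[N:8][C@@H:9](c2ccoc2)[CH2:7]1`

Bonds to track: C7-C9 breaks, C7-C2 rises to a double bond, N8-C9 rises to a double bond, and C2-N8 drops to a single bond. That list covers all four bonds of the ring in this molecule. No new pair of atoms gets joined here, and no hydrogen moves, so this is one ring bond cut and the rest rewritten.

Start structure: `CO[C:2]1=[N:8][C@@H:9](c2ccoc2)[CH2:7]1`. Note to self on reading it: the ring has four members, three carbons and one nitrogen, and going round it the order is C2, N8, C9, C7. Its one double bond runs between C2 and N8. C2 carries a methoxy group, attached through oxygen, so that oxygen stays outside the ring. C7 is a plain ring methylene with two hydrogens and no substituent. C9 is the stereocentre: it bears one hydrogen and a furan ring, joined through a furan carbon that has no bond to the furan oxygen.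

End structure: `CO[C:2](/[N:8]=[CH:9]/c1ccoc1)=[CH2:7]`. The ring is gone and the same four atoms now form an open chain, in the order C7, C2, N8, C9. Its two double bonds sit at the two ends of the chain, with a single bond in the middle. C7 is now a terminal methylene end, still with its two hydrogens. C2 keeps the methoxy group and stands between C7 and N8. C9 keeps its hydrogen and the furan ring, which is drawn unchanged and now hangs on the other end of the chain. C9 is a stereocentre in the start structure only. At the new double bond, the product is drawn with C2 and the furan ring on opposite sides.

41 reactions that we have computed ourselves make up a card of this reaction's class: each, as drawn, a four-electron ring opening of a 1-azetine, each with a path that joins its two ends; all of them are computed here along the path that forms the new carbon-nitrogen double bond in the (E) form, and start from a 2-methoxy-1-azetine with a group at position 4. Energies are electronic energies at ωB97M-V/def2-TZVP//B3LYP-D3(BJ)/def2-SVP in the gas phase; a barrier counts from the minimum at the reactant end of the path. Eight of ten barriers of the card lie between 27.7 kcal/mol and 38.9 kcal/mol; the median is 34.8 kcal/mol. How far such an estimate carries, the members show: left out in turn and given the median of the others, they are missed by 2.9 kcal/mol on the mean; for 54% of them the estimate lies within two kcal/mol. Left out in its turn, this reaction is given 34.8 kcal/mol. Calculated, the barrier is 33.8 kcal/mol. Among the card's barriers this one lies inside the span that holds eight of ten. The estimate is 1.0 kcal/mol too high; this miss is smaller than the card's mean error, 2.9 kcal/mol. At the saddle point, for C7-C9 the card's middle eight tenths run from 2.12 Å to 2.17 Å, the card's estimate is 2.16 Å, the calculated length 2.16 Å. As judged by how far its bonds have changed, the saddle point is central.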